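Which bonds have to be made and broken when this bicyclic molecule gives its two products, and what does each side of the step hold? In `COC(=O)[C:4]1=[C:9](c2cccc(Cl)c2)[C@H:5]2O[C@@H:2]1[CH:1]=[CH:8]2>>COC(=O)[c:4]1[c:9](-c2cccc(Cl)c2)[cH:5]o[cH:2]1.[CH:8]#[CH:1]` the bonds to be broken are C5-C8 and C2-C1, and no bond is made between atoms that were apart. The step drawn here, read from left to right, is a retro-Diels-Alder loss of an alkyne from a 7-oxanorbornadiene to a furan.

The left side is one molecule, `COC(=O)[C:4]1=[C:9](c2cccc(Cl)c2)[C@@H:5]2[CH:8]=[CH:1][C@H:2]1O2`. Its carbon skeleton is a six-membered ring of C4, C9, C5, C8, C1 and C2, and one oxygen atom bridges C5 and C2. Its two double bonds are C9-C4 and C1-C8. C4 carries a methyl ester group, and C9 carries a phenyl ring with chlorine at a meta position. C5 and C2 are the bridgehead carbons, and each holds one hydrogen. C1 and C8 also hold one hydrogen each.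

The right side is two molecules. One is ethyne, `[CH:8]#[CH:1]`, made of C1 and C8 with their hydrogens; C1-C8, double on the left, is a triple bond here. The other is the substituted furan `COC(=O)[c:4]1[cH:2]o[cH:5][c:9]1-c1cccc(Cl)c1`, whose five-membered ring contains the oxygen atom, C5, C9, C4 and C2. C5 now has three neighbours: hydrogen, oxygen and C9. C2 likewise has hydrogen, oxygen and C4. With the furan drawn in alternating bonds, C5-C9 rises to a double bond, C4-C2 rises to a double bond, and C9-C4 drops to a single bond.

Each reaction energy is taken between the separate, relaxed molecules of the two sides; the energies are electronic, in the gas phase; one set of geometries, optimised at B3LYP-D3(BJ)/def2-SVP, serves both levels. From B3LYP/def2-SVP to B3LYP-D3(BJ)/def2-SVP this step's reaction energy goes from 13.5 kcal/mol to 19.3 kcal/mol: a shift of +5.8 kcal/mol. Within the class, over 242 counted steps, shifts run from +5.5 kcal/mol to +10.2 kcal/mol in eight cases of ten, with a median of +7.0 kcal/mol; this step, one of those counted, lies inside that span. For a further step in this class, the class's rule gives that step's reaction energy at B3LYP-D3(BJ)/def2-SVP as the one at B3LYP/def2-SVP plus 7.0 kcal/mol, with a margin of 3.2 kcal/mol (how far that span reaches from its median); the margin is on the shift between the two levels alone, not on how accurate either level is. For this step the rule yields 13.5 kcal/mol plus 7.0 kcal/mol, that is 20.5 kcal/mol; the value computed at B3LYP-D3(BJ)/def2-SVP is 19.3 kcal/mol, 1.2 kcal/mol away, inside the margin.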